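Question: which bonds have to be made and broken in `C[S@:2](=[O:7])[C:5](C)(C)[CH2:3]CC(=O)C(F)(F)F>>C[S:2][OH:7].C[C:5](C)=[CH:3]CC(=O)C(F)(F)F`, and what barrier does the step carry?

As drawn, from left to right, this step is a sulfoxide syn elimination.

H3-O7 forms, while H3-C3 and C5-S2 break. The reactant `C[S@:2](=[O:7])[C:5](C)(C)[CH2:3]CC(=O)C(F)(F)F` is a sulfoxide with a stereocentre at S2, which carries a methyl group, the oxygen O7 and C5. C5 bears two methyl groups and is bonded to C3. C3 is a methylene carbon that bears H3, a second hydrogen and a further methylene group. That further methylene group is joined to a ketone carbonyl carbon, which bears the trifluoromethyl group. H3 passes from C3 to O7, S2 leaves C5, S2-O7 drops to a single bond, and C3-C5 rises to a double bond. Two molecules come out of one. In the product `C[S:2][OH:7]`, S2 is bonded to a methyl group and to O7, and O7 bears the former H3. The product `C[C:5](C)=[CH:3]CC(=O)C(F)(F)F` is an alkene and a ketone: C5 bears two methyl groups, and C3 bears a single hydrogen and the chain that ends in the trifluoromethyl ketone.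

The structures are the gas-phase ones throughout, and a solvent model is laid on them in single-point calculations; barriers are told in electronic energy, at B3LYP-D3(BJ)/def2-SVP; the zero of every barrier is the reactant at its lowest located minimum. The barrier of this step is 21.5 kcal/mol in the gas phase, 22.1 kcal/mol in a conductor-like polarizable continuum model of toluene: the change of medium shifts the barrier by +0.6 kcal/mol. Among the steps counted for the class, 106 in all, the median shift of the barrier is +1.1 kcal/mol; eight of ten lie between +0.4 kcal/mol and +1.6 kcal/mol; this step belongs to those counted and lies within that span. As for a further step of this class, the barrier in the conductor-like model of toluene is estimated as the one in the gas phase plus 1.1 kcal/mol, in most cases within 0.7 kcal/mol, the farthest that the span runs from its median; the margin is on the shift alone, not on how true the continuum model is; with 0.7 kcal/mol of margin on 1.1 kcal/mol, eight cases of ten share the sign of the shift, while its size runs from +0.4 kcal/mol to +1.6 kcal/mol. On the present step 21.5 kcal/mol plus 1.1 kcal/mol comes out at 22.6 kcal/mol, while the conductor-like model of toluene gives 22.1 kcal/mol, so that 0.5 kcal/mol lies between the two, inside the margin; the barrier in the gas phase, left as it is, lies 0.6 kcal/mol from the value computed in the conductor-like model of toluene.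

How often such an estimate holds was counted on some computed cases of the class; for further cases it may hold less often.

On the same geometries the more reliable ωB97M-V/def2-TZVP gives this step a gas-phase barrier of 31.4 kcal/mol.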